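Bonds to track in `C[Si](C)(C)O[C@@H:6]1[C:1](C)=[CH:7][O:5]1>>C[Si](C)(C)O/[CH:6]=[C:1](\C)[CH:7]=[O:5]`: O5-C6 breaks, O5-C7 rises to a double bond, C1-C6 rises to a double bond, and C7-C1 drops to a single bond. All four are ring bonds of the reactant, and the list holds no bond between atoms that start out unconnected.

Reading the left side: the reactant is a four-membered ring with one oxygen in it. O5 is bonded to C6 and C7, and C1 is bonded to C6 and C7. C6 carries a hydrogen and the trimethylsilyloxy group, C1 carries the methyl group, and C7 carries a hydrogen. The one drawn double bond is C7-C1.

Reading the right side: the ring is gone, and the chain runs from the oxygen of the trimethylsilyloxy group through C6 and C1 to C7, with O5 as the aldehyde oxygen on C7. The methyl group stays on C1. The drawn double bonds are now C1-C6 and O5-C7. Counting neighbours, C6 goes from four to three and O5 from two to one, while C7 keeps three.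

As drawn, from left to right, this step is a four-electron ring opening of a 2H-oxete.

Things still open: the number of stages, the place of the transition state, the height of the barrier, and the course of the one bond that is lost. The bond to watch along the path is O5-C6. Note to self: by bond order is meant the Wiberg bond order in the IAO basis, by charge the IAO charge. For the energies, the level is B3LYP-D3(BJ)/def2-SVP in the gas phase and the energies are given in electronic energy, unless something else is named; a barrier is counted from the minimum at the reactant end of the path.

How many stages does the path have? The path runs in one stage.

Now O5-C6 on the path: 26% into the stretch of the path in which the bonds change, the electronic energy at B3LYP-D3(BJ)/def2-SVP in the gas phase stands at 10.8 kcal/mol above the minimum at the reactant end of the path; O5-C6 is 1.77 Å long (bond order 0.66).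

Where does the transition state lie? The transition state lies at 53% of the stretch of the path in which the bonds change. Judged by how far the bond changes have come, the transition state is central.

How high is that saddle point? The calculation gives the path a barrier in electronic energy above the minimum at the reactant end of the path at B3LYP-D3(BJ)/def2-SVP in the gas phase that comes to 14.7 kcal/mol. Beside it stands a barrier in electronic energy above the minimum at the reactant end of the path at ωB97M-V/def2-TZVP//B3LYP-D3(BJ)/def2-SVP in the gas phase that comes to 17.4 kcal/mol.

And where along the stretch does O5-C6 reach its midpoint? O5-C6 is half changed at 50% of the stretch of the path in which the bonds change.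

Look again at O5-C6, on the other side of the saddle point: 77% into the stretch of the path in which the bonds change, the electronic energy at B3LYP-D3(BJ)/def2-SVP in the gas phase stands at 10.9 kcal/mol above the minimum at the reactant end of the path; O5-C6 is 2.19 Å long (bond order 0.21).

The point at 77% of that stretch is not the path's end: its energy stands 38.6 kcal/mol above the minimum at the product end of the path. The step comes with a reaction energy of -27.7 kcal/mol in electronic energy between the minima at the two ends of the path at B3LYP-D3(BJ)/def2-SVP in the gas phase.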